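`[CH2:8]1[C@H:2]([N:7]([CH2:5][CH2:4][N:9]1S(=O)(=O)C[C@@]12CC[C@H](CC2=O)C1(C)C)[c:1]1[cH:6]cc(C(F)(F)F)cn1)[c:3]1ccccc1`

A: Three ring members carry groups here: N7 holds a pyridine ring bearing a trifluoromethyl group, C2 holds a phenyl ring, and N9 holds a sulfonyl group whose methylene leads to a bridged bicyclic ketone. C4, C5 and C8 are plain methylenes. Here is the molecule: `[CH2:8]1[C@H:2]([N:7]([CH2:5][CH2:4][N:9]1S(=O)(=O)C[C@@]12CC[C@H](CC2=O)C1(C)C)[c:1]1[cH:6]cc(C(F)(F)F)cn1)[c:3]1ccccc1`

B: The moving part is the six-membered ring C4-C5-N7-C2-C8-N9, with both nitrogens in it. No bond forms or breaks: this is a piperazine ring leaving its chair.

A: Where does the phenyl ring on C2 point at the outset?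

B: C3 on C2 is axial in the starting chair.

A: What supplied the numbers for this path?

B: Both energies and geometries stem from OrbMol v2 (a neural network potential).

A: First comes the forecast, made from the drawing alone.

B: The forecaster began with the two nitrogens of the ring, whose pyramids it took to be flattened already. It reasoned that N7 gave its lone pair to the electron-poor pyridine ring and that N9, under the sulfonyl group, was shallow and inverted easily, which together with cheap torsion about carbon-nitrogen bonds made the ring softer than cyclohexane. It then saw that the phenyl ring at C2 stayed clear of the pyridine ring in the starting chair, which made the start a comfortable minimum. Leaving that chair, it thought, meant turning about C2-N7 and C2-C8 and pushing the phenyl toward the pyridine ring and the hydrogen on C6, while the pyridine had to stay conjugated, and that strain pushed the barrier back up. It let the sulfonyl arm follow along about the nitrogen-sulfur bond at little cost, with small dispersion gains or losses against the phenyl. Weighing soft nitrogens against strain at C2 and N7, it committed to one figure somewhat below the carbocycle and pictured a half-chair-like transition state flattened near N7 and C2.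

A: Now the calculation.

B: Energies are gas-phase electronic energy, counted from the starting form.

A: The path passes through a saddle point 4.9 kcal/mol above the start.

B: The barrier is that of a single initial conformer.

A: For the barrier the forecast stood at 9.0 kcal/mol, 4.1 kcal/mol too high.

B: The potential mimics ωB97M-V/def2-TZVPD.

A: What form does the ring reach?

B: A chair stands at the start and a boat-like form at the end. The end lies at 0.3 kcal/mol against the start, which counts as level.

A: How far does the ring pucker along the way?

B: The ring's puckering amplitude moves from 0.55 Å through 0.56 Å in the transition state to 0.72 Å.

A: What happens at N7, where the pyridine ring hangs?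

B: At the saddle point the total of the bond angles around N7 comes to 360°; it is about 360° in the chair and about 360° in the boat-like form. The twist about N7-C1 (zero when flat) measures about 0° at the saddle.

A: The phenyl ring hangs on C2. Does that bond stay put?

B: C2-C3 turns as well on the way.

A: Is this starting chair the better of the two?

B: The path starts from this chair, which need not be the lower one.

A: What comes after the boat-like form?

B: The inverted chair lies beyond this step and was left out.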